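`CCC(=O)[C:1](=[CH2:8])[CH2:7][N+:3](C)(C)[O-:5]>>CCC(=O)[C:1]([CH2:8][O:5][N:3](C)C)=[CH2:7]`

`COC(OC)[C:1](=[CH2:8])[CH2:7][N+:3](C)(C)[O-:5]>>COC(OC)[C:1]([CH2:8][O:5][N:3](C)C)=[CH2:7]`

As drawn, from left to right, either reaction is a [2,3]-Meisenheimer rearrangement of an allylic amine oxide.

The two structures differ at one place: the group on C1 is the propanoyl group in the propanoyl member and the dimethoxymethyl group in the dimethoxymethyl member. The rest of the two reactants is drawn alike. Each reactant is an amine oxide: N3 carries a formal positive charge and bears two methyl groups, the methylene carbon C7 and the oxygen O5, which carries a formal negative charge. C7 is bonded to C1, and C1 is joined by a double bond to the terminal methylene carbon C8, so C7, C1 and C8 form an allyl unit on nitrogen. In both reactions C8-O5 forms and C7-N3 breaks, in the same step; C8-C1 drops to a single bond and C1-C7 rises to a double bond. The changed group sits on C1, which keeps its three neighbours and is directly bonded to both C7 and C8, the carbons at which a bond forms or breaks. Each product is a neutral hydroxylamine derivative: O5 links C8 to N3, which keeps its two methyl groups, and C7 is the terminal methylene carbon of the double bond to C1.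

The barriers are given in electronic energy, in the gas phase; a gap is called only where it is larger than 1.0 kcal/mol; the two barriers have the same kind of zero: the reactant at its lowest located minimum; each structure is the one optimised at B3LYP-D3(BJ)/def2-SVP, whatever the level of its energy.

The barriers at B3LYP-D3(BJ)/def2-SVP are 10.0 kcal/mol for the propanoyl member and 12.4 kcal/mol for the dimethoxymethyl member: the propanoyl member has the lower barrier, by 2.4 kcal/mol.

At ωB97M-V/def2-TZVP the calculation gives 17.3 kcal/mol for the propanoyl member and 23.5 kcal/mol for the dimethoxymethyl member: the propanoyl member has the lower barrier, by 6.2 kcal/mol.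

The barriers move by +7.3 kcal/mol for the propanoyl member and by +11.1 kcal/mol for the dimethoxymethyl member between B3LYP-D3(BJ)/def2-SVP and ωB97M-V/def2-TZVP; the gap between the two, counted as the dimethoxymethyl member's barrier less the propanoyl member's, changes from +2.4 kcal/mol to +6.2 kcal/mol, by 3.8 kcal/mol.

With 196 pairs of 103 reactions of this class counted, the sizes of the moves have these medians: 10.5 kcal/mol for a barrier, 1.1 kcal/mol for a gap; for eight of ten gaps the move is 2.6 kcal/mol or less; taken over the 110 pairs whose gap is called at B3LYP-D3(BJ)/def2-SVP: the same order at ωB97M-V/def2-TZVP in 96, the other order in none, too close to call in 14; this pair is among those counted.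

If a further pair of this class is in question, the estimate of the gap at ωB97M-V/def2-TZVP is the gap at B3LYP-D3(BJ)/def2-SVP, to within 2.6 kcal/mol in eight cases of ten; a single barrier is another matter: its median move, 10.5 kcal/mol, is at least twice the gap's, 1.1 kcal/mol; what is counted is what the change of level does to a pair's gap, not the error of either level.

Worked on this pair: a move of 3.8 kcal/mol, beyond the allowance of 2.6 kcal/mol; the order of the two holds, with the propanoyl member the lower at B3LYP-D3(BJ)/def2-SVP as at ωB97M-V/def2-TZVP.

How often such an estimate holds was counted on some computed cases of the class; for further cases it may hold less often.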